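`CO[C:5]1=[CH:6][C:7](=O)[C@@H:9]1OC(C)(C)C`

Notes to self on this little ring. The drawn ring has four members. C5 carries a methoxy group and is bonded to C6, which has one hydrogen. C7 is the carbonyl carbon, bonded to C6 and C9. C9 carries the tert-butoxy group and one hydrogen, and it closes the ring back to C5. So the two alkoxy groups sit on neighbouring ring carbons, and the carbonyl carbon is bonded to the carbon with the tert-butoxy group.

The step as drawn: `CO[C:5]1=[CH:6][C:7](=O)[C@@H:9]1OC(C)(C)C>>CO/[C:5]([CH:6]=[C:7]=O)=[CH:9]/OC(C)(C)C`.

As drawn, from left to right, this step is an electrocyclic ring opening of a cyclobutenone to a vinylketene.

Reading the two sides against each other, C7-C9 breaks, C7-C6 rises to a double bond, C5-C9 rises to a double bond and C6-C5 drops to a single bond. C7 ends as the central carbon of the ketene.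

The forecaster reasoned that the oxygen lone pair on C9 would weaken the breaking bond in the transition state. It expected the methoxy group on C5 and the tert-butoxy group on C9 to ease the barrier relative to the parent ring and to stabilise the open form. The forecaster judged that opening the four-membered ring should pay back energy, while forming the ketene should cost energy. It expected the open form to end above the ring on the electronic surface.

How high is the climb, then? Unless something else is named, an energy here is an electronic energy at ωB97M-V/def2-TZVP on geometries from B3LYP-D3(BJ)/def2-SVP in the gas phase, and a barrier is counted from the reactant at its lowest located minimum. The calculation finds a 34.0 kcal/mol barrier in electronic energy above the reactant at its lowest located minimum at ωB97M-V/def2-TZVP//B3LYP-D3(BJ)/def2-SVP in the gas phase. The blind forecast of 26.0 kcal/mol for the barrier in electronic energy above the reactant at its lowest located minimum at ωB97M-V/def2-TZVP//B3LYP-D3(BJ)/def2-SVP in the gas phase lies 8.0 kcal/mol under the calculated value.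

Now the kinds of energy, starting from that bare electronic value. Next comes a 32.1 kcal/mol barrier in electronic energy with zero-point energy above the reactant at its lowest located minimum at ωB97M-V/def2-TZVP//B3LYP-D3(BJ)/def2-SVP in the gas phase. The following rung is a 32.1 kcal/mol barrier in enthalpy above the reactant at its lowest located minimum at ωB97M-V/def2-TZVP//B3LYP-D3(BJ)/def2-SVP in the gas phase. Free energy enters as a 32.4 kcal/mol barrier in free energy (harmonic, 1 atm) above the reactant at its lowest located minimum at ωB97M-V/def2-TZVP//B3LYP-D3(BJ)/def2-SVP in the gas phase. The low modes get their own treatment in a 32.2 kcal/mol barrier in free energy (low modes after Grimme, 1 atm) above the reactant at its lowest located minimum at ωB97M-V/def2-TZVP//B3LYP-D3(BJ)/def2-SVP in the gas phase.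

A standard state says at which reference a species counts in the free energy: for dissolved species that is a fixed concentration, and for a gas a fixed pressure. On the concentration basis the harmonic treatment has a 32.4 kcal/mol barrier in free energy (harmonic, 1 M) above the reactant at its lowest located minimum at ωB97M-V/def2-TZVP//B3LYP-D3(BJ)/def2-SVP in the gas phase, and the low-mode treatment has a 32.2 kcal/mol barrier in free energy (low modes after Grimme, 1 M) above the reactant at its lowest located minimum at ωB97M-V/def2-TZVP//B3LYP-D3(BJ)/def2-SVP in the gas phase.

Where does the step lead? The path ends on a 4.9 kcal/mol reaction energy in electronic energy between the minima at the two ends of the path at ωB97M-V/def2-TZVP//B3LYP-D3(BJ)/def2-SVP in the gas phase. The same path carries a 0.7 kcal/mol reaction energy in electronic energy between the minima at the two ends of the path at B3LYP-D3(BJ)/def2-SVP in the gas phase. The two sides show a 2.1 kcal/mol reaction energy in electronic energy between the separate, relaxed molecules of the two sides at ωB97M-V/def2-TZVP//B3LYP-D3(BJ)/def2-SVP in the gas phase. The blind forecast of 4.0 kcal/mol for the reaction energy in electronic energy between the separate, relaxed molecules of the two sides at ωB97M-V/def2-TZVP//B3LYP-D3(BJ)/def2-SVP in the gas phase lies 1.9 kcal/mol over the calculated value and counts as a hit.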